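`C[BH-:5](C)[N+:7](c1cc(F)cc(F)c1)=[CH2:4]`

Making H5-C4 and breaking B5-H5 is the task in `C[BH-:5](C)[N+:7](c1cc(F)cc(F)c1)=[CH2:4]>>C[B:5](C)[N:7](c1cc(F)cc(F)c1)[CH3:4]`: what is each molecule, and what sits at the reacting atoms on both sides?

As drawn, from left to right, this step is a hydride shift from boron to carbon in the Lewis adduct of a borane and an imine. The step starts from the Lewis adduct of the borane and the imine, and the B-N bond stays; the saddle point and the path are computed here for that adduct alone, in the gas phase.

On the reactant side, B5 carries two methyl groups, H5 and N7, four bonds in all, and the drawing gives it a formal negative charge. N7 bears the formal positive charge; its partners are B5, a ring carbon of the aryl group and C4, with a double bond to C4. That aryl group is a phenyl ring with a fluorine atom at each of the two meta positions. C4 is a methylene end with two hydrogens of its own and no further carbon.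

On the product side stands a neutral molecule with no formal charges. With H5-C4 new, C4 bears three hydrogens and is a methyl group on N7. C4-N7 drops to a single bond. N7 has three single bonds, to B5, C4 and the ring carbon. With B5-H5 gone, B5 has three bonds, to its two methyl groups and to N7.

A reaction energy is the difference between the reactant and the product, each at its lowest located minimum; the geometries come from B3LYP-D3(BJ)/def2-SVP and stay the same at both levels; electronic energies in the gas phase are used throughout. From B3LYP-D3(BJ)/def2-SVP to B3LYP-D3(BJ)/def2-TZVP this step's reaction energy goes from -38.8 kcal/mol to -37.5 kcal/mol; the shift is +1.3 kcal/mol. For this class (90 counted steps), the shift has a median of +1.3 kcal/mol, eight of ten from +0.9 kcal/mol to +1.6 kcal/mol; this step, one of those counted, lies inside that span. Given a further step of the class, the reaction energy at B3LYP-D3(BJ)/def2-TZVP is estimated as the one at B3LYP-D3(BJ)/def2-SVP plus 1.3 kcal/mol; the margin is 0.4 kcal/mol, that span's farthest reach from its median; that margin is on the change of level alone. On this step -38.8 kcal/mol plus 1.3 kcal/mol gives -37.5 kcal/mol, which is the value computed at B3LYP-D3(BJ)/def2-TZVP to the tenth.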